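Trust nothing that the drawing cannot show, and begin with the drawing. `[CH3:7][OH:3].COC(=O)OC[CH:1]=[O:8]>>[CH2:7]=[O:3].COC(=O)OC[CH2:1][OH:8]` On the left, C7 carries three hydrogens, H7 among them, and the oxygen O3, which carries H3. That molecule is `[CH3:7][OH:3]`. The other molecule, `COC(=O)OC[CH:1]=[O:8]`, has C1 double-bonded to O8. C1 also bears one hydrogen and a methylene carbon, and on that methylene carbon stands an oxygen of a carbonate group that ends in a methyl group. The carbonate group therefore sits next to C1 at one remove, while C7 has only hydrogens and O3 around it.

As drawn, from left to right, this step is an uncatalysed transfer of two hydrogens from an alcohol to a carbonyl group.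

The labels say what has to happen. H7 has to leave C7 for C1, and H3 has to leave O3 for O8. H7-C1 and H3-O8 form; H7-C7 and O3-H3 break. C7-O3 rises to a double bond, and C1-O8 drops to a single bond. What the drawing leaves open goes to the calculation.

Two conventions first: energies are given in electronic energy at B3LYP-D3(BJ)/def2-SVP in the gas phase, unless something else is named, and a barrier is counted from the complex of the two partners, and by bond order is meant the Wiberg bond order in the IAO basis.

Where on the path does the top of the climb stand? The transition state lies at 51% of the stretch of the path in which the bonds change. How high is that transition state? The climb comes out as a 31.7 kcal/mol barrier in electronic energy above the complex of the two partners at B3LYP-D3(BJ)/def2-SVP in the gas phase. Beside it stands a 36.3 kcal/mol barrier in electronic energy above the complex of the two partners at ωB97M-V/def2-TZVP//B3LYP-D3(BJ)/def2-SVP in the gas phase.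

Is H7 really shared between C7 and C1 at that point, and H3 between O3 and O8? 51% into the stretch of the path in which the bonds change, the electronic energy at B3LYP-D3(BJ)/def2-SVP in the gas phase stands at 31.7 kcal/mol above the complex of the two partners; H7-C1 is 1.34 Å long (bond order 0.47), H3-O8 is 1.21 Å long (0.42), H7-C7 is 1.35 Å long (0.47), O3-H3 is 1.17 Å long (0.45). Does any one of H7-C1, H3-O8, H7-C7 and O3-H3 stand ahead of the others there? H7-C1, H3-O8, H7-C7 and O3-H3 are about equally far along at the transition state. And how far along are the four on average? The four forming and breaking bonds have made 49% of their change in bond order at the transition state, on average: by that measure (under 40% early, over 60% late) it is central; where it lies on the way, in per cent of the stretch, is another measure.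

Now the route itself. Do H7-C7 and O3-H3, the two bonds that break, change together or one after the other? Along the path H7-C7 and O3-H3 change together. Along the path the bonds change in one stage. What of the two that form, H7-C1 and H3-O8: where does each reach the middle of its change? H7-C1 reaches half of its change at 51% of the stretch of the path in which the bonds change, and H3-O8 reaches half of its change at 51% of that stretch.

One more check, on the far side of the transition state. How long are H7-C7 and O3-H3 there, and how long are H7-C1 and H3-O8? 98% into the stretch of the path in which the bonds change, the electronic energy at B3LYP-D3(BJ)/def2-SVP in the gas phase stands at 12.7 kcal/mol above the complex of the two partners; H7-C1 is 1.11 Å long (bond order 0.88), H3-O8 is 0.98 Å long (0.77), H7-C7 is 1.90 Å long (0.06), O3-H3 is 1.64 Å long (0.10). At 98% of that stretch the path is not yet at its end: the energy there lies 9.8 kcal/mol above the minimum at the product end of the path. The calculation gives a 2.9 kcal/mol reaction energy in electronic energy between the minima at the two ends of the path at B3LYP-D3(BJ)/def2-SVP in the gas phase.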